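The forecaster's first thought went to the two structures on the left of the arrow and to what they could become. The step as drawn runs `O=[C:1]=[CH2:6].CC[C:2]#[C:4]N(C)C(C)=O>>CC[C:2]1=[C:4](N(C)C(C)=O)[C:1](=O)[CH2:6]1`. The step drawn here, read from left to right, is a [2+2] cycloaddition of a ketene with an alkyne to a cyclobutenone. Partner A is `[CH2:6]=[C:1]=O`, which bears C1 and C6, and partner B is `CC[C:2]#[C:4]N(C)C(C)=O`, which bears C2 and C4. The drawn product joins C1 to C4 and C6 to C2, and C1 keeps its oxygen. The new ring has four atoms, and its one remaining multiple bond between carbons lies opposite the C6-C1 bond.

The forecaster reasoned that C1 was the electrophilic site and would engage first. It assumed that C6 would close onto its partner at a later point along the path. The forecaster reasoned that the nitrogen lone pair would build electron density on C2 and leave C4 comparatively poor in electrons. It concluded that joining C1 to C4 was a mismatch of sites. That pairing was expected to make this path costlier than the alternative orientation. The forecaster judged that the acetyl group on nitrogen would soften the penalty, and it based its estimate of the barrier on both of these considerations. C1-C4 was expected to be substantially advanced because it would carry the main bonding interaction. C6-C2 was expected to remain long because the methylene carbon would lag. The forecaster reasoned that the alkyne would have only partly rehybridized. It concluded that the transition state should be central.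

The height of the climb comes first. Unless something else is named, an energy here is an electronic energy at ωB97M-V/def2-TZVP on geometries from B3LYP-D3(BJ)/def2-SVP in the gas phase, and a barrier is counted from the separated molecules. For this step the calculation gives a barrier in electronic energy above the separated molecules at ωB97M-V/def2-TZVP//B3LYP-D3(BJ)/def2-SVP in the gas phase that comes to 25.7 kcal/mol. The blind forecast of 25.0 kcal/mol for the barrier in electronic energy above the separated molecules at ωB97M-V/def2-TZVP//B3LYP-D3(BJ)/def2-SVP in the gas phase came out 0.7 kcal/mol too low, which counts as a hit. The step as a whole comes with a reaction energy in electronic energy between the separate, relaxed molecules of the two sides at ωB97M-V/def2-TZVP//B3LYP-D3(BJ)/def2-SVP in the gas phase that comes to -43.5 kcal/mol.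

Turning to the geometry, the optimised structure has a C6-C2 distance of 2.62 Å at the transition state. The forecast of 2.65 Å for C6-C2 came out 0.03 Å too long, which counts as a hit. The other new bond comes in with a C1-C4 distance of 1.77 Å. The forecast of 2.00 Å for C1-C4 came out 0.23 Å too long. The path closes with a C6-C2 distance of 1.53 Å at the product end of the path and a C1-C4 distance of 1.50 Å.

The electronic structure at the saddle point can now be read. The bond orders are of Wiberg's kind, in the IAO basis and the charges are IAO charges, at B3LYP-D3(BJ)/def2-SVP. Between the two molecules, partner A has taken up 0.26 e of charge at the transition state, and partner B has given up 0.26 e of charge at the transition state. Within partner A, the carbon that keeps its oxygen has 0.44 e on C1 at the reactant end of the path, then 0.34 e on C1 at the transition state. The other carbon of partner A has -0.53 e on C6 at the reactant end of the path, then -0.45 e on C6 at the transition state.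

The bonds themselves come next. The new contacts show C1-C4 with a bond order of 0.53 and C6-C2 with a bond order of 0.19. The two multiple bonds of the starting molecules stand at C6-C1 with a bond order of 1.50 and C4-C2 with a bond order of 2.07. As for progress, C1-C4 has covered 53% of the way to its product bond order, and C6-C2 has covered 19% of the way to its product bond order. The two forming bonds have made 36% of their change in bond order on average. On the place of the saddle point along the path, the blind forecast that the transition state would be central does not hold: the saddle point is early.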